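The reaction is drawn as `Clc1ccccc1/[CH:5]=[CH:2]\[CH2:8][N:4]=[N+:3]=[N-:7]>>Clc1ccccc1[C@@H:5]([N:7]=[N+:3]=[N-:4])[CH:2]=[CH2:8]`. On the left, C8 is a methylene carbon that carries the azide group through N4, and its neighbour C2 is joined by a double bond to C5, which bears the chlorinated benzene ring. The chlorine sits on the ring carbon adjacent to the one attached to C5. On the right, C5 carries a hydrogen, the same ring, a vinyl group made of C2 and C8, and the azide group, now attached through N7.

As drawn, from left to right, this step is a [3,3]-sigmatropic shift of an allylic azide (Winstein rearrangement).

The N7-C5 bond forms and the N4-C8 bond breaks, C2-C5 drops to a single bond, and C8-C2 rises to a double bond. The nitrogen attached to carbon on the left is the terminal nitrogen on the right, and the terminal nitrogen on the left is the one attached to carbon on the right.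

How high does the saddle point between these two structures stand? How does that height depend on the kind of energy in which it is quoted? And where does the step end, measured from where it started?

What follows is electronic energy at ωB97M-V/def2-TZVP on geometries from B3LYP-D3(BJ)/def2-SVP in the gas phase wherever nothing else is named, with each barrier counted from the reactant at its lowest located minimum. The saddle point presents a barrier in electronic energy above the reactant at its lowest located minimum at ωB97M-V/def2-TZVP//B3LYP-D3(BJ)/def2-SVP in the gas phase that comes to 29.8 kcal/mol.

Zero-point energy comes next, and with it the step shows a barrier in electronic energy with zero-point energy above the reactant at its lowest located minimum at ωB97M-V/def2-TZVP//B3LYP-D3(BJ)/def2-SVP in the gas phase that comes to 28.5 kcal/mol. Taken by itself, going from electronic energy to electronic energy with zero-point energy at B3LYP-D3(BJ)/def2-SVP in the gas phase lowers the barrier, counted from the reactant at its lowest located minimum, by 1.3 kcal/mol.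

Enthalpy is the following kind, and the step then has a barrier in enthalpy above the reactant at its lowest located minimum at ωB97M-V/def2-TZVP//B3LYP-D3(BJ)/def2-SVP in the gas phase that comes to 28.1 kcal/mol. As a shift, going from electronic energy to enthalpy at B3LYP-D3(BJ)/def2-SVP in the gas phase lowers the barrier, counted from the reactant at its lowest located minimum, by 1.7 kcal/mol.

The move to free energy brings a barrier in free energy (harmonic, 1 atm) above the reactant at its lowest located minimum at ωB97M-V/def2-TZVP//B3LYP-D3(BJ)/def2-SVP in the gas phase that comes to 29.9 kcal/mol.

The treatment of low modes after Grimme places the entropy of each vibration between that of a harmonic oscillator and that of a free rotor, the softer the vibration the closer to the rotor, while zero-point energy and enthalpy stay harmonic.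

With that treatment the step has a barrier in free energy (low modes after Grimme, 1 atm) above the reactant at its lowest located minimum at ωB97M-V/def2-TZVP//B3LYP-D3(BJ)/def2-SVP in the gas phase that comes to 29.2 kcal/mol. As a shift, going from electronic energy to free energy (low modes after Grimme, 1 atm) at B3LYP-D3(BJ)/def2-SVP in the gas phase moves the barrier, counted from the reactant at its lowest located minimum, by 0.6 kcal/mol, which counts as about the same.

The standard state is the remaining setting. On a molar reference the harmonic treatment gives a barrier in free energy (harmonic, 1 M) above the reactant at its lowest located minimum at ωB97M-V/def2-TZVP//B3LYP-D3(BJ)/def2-SVP in the gas phase that comes to 29.9 kcal/mol. The treatment of low modes on that reference gives a barrier in free energy (low modes after Grimme, 1 M) above the reactant at its lowest located minimum at ωB97M-V/def2-TZVP//B3LYP-D3(BJ)/def2-SVP in the gas phase that comes to 29.2 kcal/mol.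

The step has a reaction energy of 1.5 kcal/mol in electronic energy between the minima at the two ends of the path at ωB97M-V/def2-TZVP//B3LYP-D3(BJ)/def2-SVP in the gas phase. The geometry level gives a reaction energy of 3.4 kcal/mol in electronic energy between the minima at the two ends of the path at B3LYP-D3(BJ)/def2-SVP in the gas phase.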